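Which of the two new bonds has come further by the time the saddle point is reached? Start from the drawing: `C=C/[CH:3]=[N+:7](/C)[CH2-:8].COC[N:1]=[CH2:4]>>C=C[C@@H:3]1[N:7](C)[CH2:8][CH2:4][N:1]1COC`.

As drawn, from left to right, this step is a 1,3-dipolar cycloaddition of an azomethine ylide to an imine. Partner A is `C=C/[CH:3]=[N+:7](\[CH2-:8])C`, which bears C3, N7 and C8, and partner B is `[CH2:4]=[N:1]COC`, which bears N1 and C4.

Now read off the structures. In partner A, C3 carries the vinyl group and a double bond to N7, N7 carries a methyl group and the formal positive charge, and C8 is a methylene end with the formal negative charge. In partner B, N1 carries the methoxymethyl group and a double bond to C4, which is a methylene end. Two bonds form, C3-N1 and C8-C4, and a five-membered ring closes. C3-N7 drops to a single bond; N1-C4 drops to a single bond as well. C3 becomes the one stereocentre of the drawn product. One new bond therefore joins the two atoms that hold the vinyl and methoxymethyl groups, and the other joins the two methylene ends.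

Open questions for later me: do the two bonds form in one stage, or does an intermediate sit between? How long are they at the saddle point? Which partner gives electrons? What does bending each partner cost?

The path has a single stage. Its transition state is exo, with the reacting atoms in a ring of five. The optimised structure has lengths of 2.68 Å for C3-N1 and 2.13 Å for C8-C4 at the transition state. At the other end come C3-N1 measuring 1.48 Å at the product end of the path and C8-C4 measuring 1.54 Å.

To put the bond changes on a scale: charges are IAO charges and bond orders are Wiberg bond orders in the IAO basis. The bond order of C3-N1 at the transition state, 0.17, is smaller than that of C8-C4, 0.40. C3-N1 has covered 17% of the way to its product bond order at the transition state, and C8-C4 has covered 39% of the way to its product bond order. As for the sequence, along the path C3-N1 lags behind C8-C4. The bonds already present in the partners carry a C3-N7 bond order of 1.32 at the transition state, an N1-C4 bond order of 1.57 and an N7-C8 bond order of 1.24. For the position on the path, the two forming bonds have made 28% of their change in bond order on average, and the transition state is early.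

Which partner gives electrons? For the energy side, energies are given in electronic energy at B3LYP-D3(BJ)/def2-SVP in the gas phase and a barrier is counted from the separated molecules, unless something else is named. Start with the frontier orbitals: the gap from the HOMO of partner A to the LUMO of partner B, 4.0 eV, is smaller than the gap from the HOMO of partner B to the LUMO of partner A, 6.1 eV. In the calculated structure, partner A has given up 0.22 e of charge at the transition state, and partner B has taken up 0.22 e of charge at the transition state.

Now the height. The calculation gives a barrier that comes to -5.5 kcal/mol in electronic energy above the separated molecules at B3LYP-D3(BJ)/def2-SVP in the gas phase. Starting from the complex, there is a barrier that comes to 4.6 kcal/mol in electronic energy above the complex of the two partners at B3LYP-D3(BJ)/def2-SVP in the gas phase. Counted from the complex of the two partners the barrier in electronic energy at B3LYP-D3(BJ)/def2-SVP in the gas phase is 10.1 kcal/mol higher than counted from the separated molecules. One caution: in a basis of this size each partner borrows the other's basis functions once the two are close, which lowers the complex and the transition state by a few kcal/mol against the separated molecules (basis-set superposition). Counted from the separated molecules this barrier is negative: the two first bind to the complex, and the saddle point still lies below where they started.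

What does bending each partner cost? The electronic distortion energy of partner A at B3LYP-D3(BJ)/def2-SVP in the gas phase, 7.2 kcal/mol, and that of partner B, 8.1 kcal/mol, are about the same. Set against that cost is an electronic interaction energy of -20.9 kcal/mol between the two distorted partners at the transition state at B3LYP-D3(BJ)/def2-SVP in the gas phase.

And where does the step end? It closes at a reaction energy of -56.4 kcal/mol in electronic energy between the separate, relaxed molecules of the two sides at B3LYP-D3(BJ)/def2-SVP in the gas phase.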